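`C[B:2](C)[C@H:7]1[CH:3]=[CH:1][CH:5]=[C:4]1C1CC1>>C[B:2](C)[C@@H:3]1[CH:7]=[C:4](C2CC2)[CH:5]=[CH:1]1`

`C[B:2](C)[C@@H:7]1[CH:3]=[CH:1][CH:5]=[C:4]1C(F)(F)F>>C[B:2](C)[C@H:3]1[CH:7]=[C:4](C(F)(F)F)[CH:5]=[CH:1]1`

The two reactions shown share their class: either one, taken from left to right as drawn, is a [1,5]-sigmatropic shift of a boryl group around a cyclopentadiene ring.

The two structures differ at one position: C4 carries a cyclopropyl group in the cyclopropyl member and a trifluoromethyl group in the trifluoromethyl member. On the left-hand side of each reaction stands a five-membered carbon ring, a cyclopentadiene, with a dimethylboryl group bonded through B2 to the saturated ring carbon C7. On the right-hand side stands an isomer of that molecule, in which B2 is bonded to C3 and C3 is the saturated ring carbon. In both reactions B2-C3 forms and B2-C7 breaks. Within the ring, C7-C4 and C1-C5 each rise to a double bond, and C3-C1 and C5-C4 each drop to a single bond. The changed group is bonded to C4 on both sides, and C4 is an end of C7-C4 and of C5-C4. On the left-hand side C4 is the direct ring neighbour of C7, so the group stands next to the carbon that bears boron. On the right-hand side C7 lies between C4 and C3, so the group stands further off from the carbon that bears boron.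

A difference of 1.0 kcal/mol or less is too close to call; above that, the lower reaction energy is the more negative or less positive one; one definition serves both members: right-hand side less left-hand side, taken between the reactant and the product, each at its lowest located minimum; structures are not part of the comparison: reactants and products are those optimised at B3LYP-D3(BJ)/def2-SVP for both levels; what is compared throughout is the electronic reaction energy in the gas phase.

For the reaction energy at B3LYP/def2-SVP the calculation returns -0.2 kcal/mol for the cyclopropyl member and 1.7 kcal/mol for the trifluoromethyl member: the cyclopropyl member is lower in reaction energy by 1.9 kcal/mol.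

The reaction energies at B3LYP-D3(BJ)/def2-SVP are 1.1 kcal/mol (the cyclopropyl member) and 2.1 kcal/mol (the trifluoromethyl member), 1.0 kcal/mol from each other: no lower member is named.

The difference, the trifluoromethyl member's reaction energy less the cyclopropyl member's, is itself a reaction energy: that of a formal exchange, the trifluoromethyl member's reaction run forwards and the cyclopropyl member's run backwards.

The shifts from B3LYP/def2-SVP to B3LYP-D3(BJ)/def2-SVP are +1.3 kcal/mol (the cyclopropyl member) and +0.4 kcal/mol (the trifluoromethyl member): the difference goes from +1.9 kcal/mol to +1.0 kcal/mol, a change of 0.9 kcal/mol.

For this class the count runs over 71 pairs, which draw on 53 reactions: 0.5 kcal/mol is the median size of a difference's change, 1.2 kcal/mol that of a reaction energy's shift; in eight pairs out of ten the change is 0.9 kcal/mol or less; 41 pairs can be ranked at B3LYP/def2-SVP, and at B3LYP-D3(BJ)/def2-SVP the ranking is unchanged in 36, reversed in none and lost, as too close, in 5; that count includes this pair.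

Looking ahead to the next pair of this class, the difference at B3LYP/def2-SVP serves as the estimate at B3LYP-D3(BJ)/def2-SVP, to within 0.9 kcal/mol eight times out of ten; the lower member stays the lower in 36 of 41 pairs that can be ranked; for a single reaction energy the median shift is 1.2 kcal/mol, two times the difference's 0.5 kcal/mol or more; the accuracy of either level is not what these counts test.

For this pair the rule is off by 0.9 kcal/mol, a miss within the 0.9 kcal/mol that covers eight pairs in ten; the cyclopropyl member lies lower at B3LYP/def2-SVP, while at B3LYP-D3(BJ)/def2-SVP no lower member can be named.

How often such an estimate holds was counted on some computed cases of the class; for further cases it may hold less often.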